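Let us start with what stands on the board: `N#CC[N:3]=[N+:4]=[N-:5].CC(C)O[CH:6]=[C:1](C)C>>CC(C)O[C@H:6]1[N:3](CC#N)[N:4]=[N:5][C:1]1(C)C`. At first sight the forecaster reasoned that the oxygen on C6 would push electron density onto C1. As drawn, from left to right, this step is a 1,3-dipolar cycloaddition of an azide to an alkene. Partner A is `N#CC[N:3]=[N+:4]=[N-:5]`, which bears N3, N4 and N5, and partner B is `C[C:1](C)=[CH:6]OC(C)C`, which bears C1 and C6.

We read the rest off the drawing. A cyanomethyl group stands on N3, an isopropoxy group stands on C6, and C1 carries two methyl groups. Two bonds form, N3-C6 and N5-C1. N3-N4 drops to a single bond, and so does C6-C1. The ring of the product has five atoms: N3, N4, N5, C1 and C6.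

Now let us follow the forecast as it ran. The forecaster reasoned that C1 should be the nucleophilic carbon and C6 the electrophilic one. The cyanomethyl group on N3 should make this partner a better acceptor and lower the barrier somewhat. Against that, the two methyl groups on C1 should hinder the approach of N5, and the isopropoxy group on C6 should hinder N3. The forecaster argued that two molecules combining would give up freedom of motion, and that this would put the free-energy barrier above the purely electronic one. The forecaster concluded that these effects would fix a single estimate of the barrier.

For the geometry, the forecaster expected the two forming bonds to be unequal. The forecaster reasoned that N3-C6 would be the more advanced bond, since C6 would be the less hindered carbon and N3 would carry the electron-poor substituent. N5-C1, at the carbon with two methyl groups, should trail it. The forecaster pictured both bonds clearly engaged and both still short of their final lengths, and it concluded that the transition state would be central.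

Now we turn to the calculation and take the questions one at a time. It locates a saddle point with a single imaginary frequency of 284i cm-1. The path has a single stage.

We begin with the bond at the oxygen-bearing carbon. The optimised structure has an N3-C6 distance of 2.38 Å at the transition state. The forecast of 2.15 Å for N3-C6 came out 0.23 Å too short.

Next comes the bond at the carbon with the two methyl groups, where we find an N5-C1 distance of 1.99 Å. The forecast of 2.35 Å for N5-C1 came out 0.36 Å too long.

For scale, we write beside these an N3-C6 distance of 1.45 Å at the product end of the path and an N5-C1 distance of 1.49 Å.

Distances alone leave open how far each bond has come, so we turn to electron counts. By bond order is meant the Wiberg bond order in the IAO basis, by charge the IAO charge, at B3LYP-D3(BJ)/def2-SVP. The two new bonds carry a bond order of 0.21 for N3-C6 at the transition state and a bond order of 0.44 for N5-C1. Within the ring we also find a bond order of 1.37 for N3-N4, a bond order of 1.37 for C6-C1 and a bond order of 1.99 for N4-N5.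

How far along is that on the way to the product? N3-C6 has covered 21% of the way to its product bond order, and N5-C1 has covered 46% of the way to its product bond order. On average the two forming bonds stand at 34% of their change in bond order. The blind forecast that the transition state would be central does not hold: the saddle point is early.

On the sequence of the two bonds, along the path N3-C6 lags behind N5-C1. The motion at the saddle point divides up like this: N5-C1 makes up 74% of the stretching of the two forming bonds in the imaginary mode, and N3-C6 makes up 26% of the stretching of the two forming bonds in the imaginary mode.

What about charge passing between the two molecules? Partner A has taken up 0.31 e of charge at the transition state, and partner B has given up 0.31 e of charge at the transition state.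

That brings us to the energies. Energies are given in free energy (low modes after Grimme, 1 M) at PBE0-D3(BJ)/def2-TZVP//B3LYP-D3(BJ)/def2-SVP in the gas phase and a barrier is counted from the separated molecules, unless something else is named. We begin by splitting the electronic climb into distortion and interaction. The 25.9 kcal/mol of electronic energy to distort partner A, the 10.4 kcal/mol of electronic energy to distort partner B and the electronic interaction energy of -28.6 kcal/mol between them add up to the barrier of 7.7 kcal/mol in electronic energy above the separated molecules at B3LYP-D3(BJ)/def2-SVP in the gas phase. The electronic distortion energy of partner B at B3LYP-D3(BJ)/def2-SVP in the gas phase, 10.4 kcal/mol, is smaller than that of partner A, 25.9 kcal/mol.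

How far does a continuum medium move that electronic climb? Going from the gas phase to a conductor-like polarizable continuum model of acetonitrile at B3LYP-D3(BJ)/def2-SVP, in electronic energy, raises the barrier, counted from the separated molecules, by 1.6 kcal/mol.

For the step as a whole, the calculation gives a -18.4 kcal/mol reaction energy at PBE0-D3(BJ)/def2-TZVP//B3LYP-D3(BJ)/def2-SVP in the gas phase, in free energy (low modes after Grimme, 1 M), between the separate, relaxed molecules of the two sides.

Last on our board is the free-energy barrier itself, across the levels we have. On the geometries optimised at B3LYP-D3(BJ)/def2-SVP, the saddle point's and those of the minima on both sides, the barrier in free energy (low modes after Grimme, 1 M) above the separated molecules in the gas phase comes to 21.1 kcal/mol at B3LYP-D3(BJ)/def2-SVP, 28.2 kcal/mol at B3LYP/6-31G(d), 19.7 kcal/mol at B3LYP-D3(BJ)/6-31G(d), 25.5 kcal/mol at B3LYP-D3(BJ)/def2-TZVP and 25.2 kcal/mol at PBE0-D3(BJ)/def2-TZVP. The blind forecast of 30.0 kcal/mol for the barrier in free energy (low modes after Grimme, 1 M) above the separated molecules at PBE0-D3(BJ)/def2-TZVP//B3LYP-D3(BJ)/def2-SVP in the gas phase came out 4.8 kcal/mol too high.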